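A: Which bonds have to be made and broken in `CC[N+:2](=[CH2:3])[O-:8].FC(F)(F)[N:4]=[CH2:6]>>CC[N:2]1[CH2:3][CH2:6][N:4](C(F)(F)F)[O:8]1`?

B: Two bonds have to be made, C3-C6 and O8-N4. The step drawn here, read from left to right, is a 1,3-dipolar cycloaddition of a nitrone to an imine. This way round is one of two ways in which these two partners could add; calculation alone does not settle which way such partners take in an experiment. On the left stands the nitrone `[CH2:3]=[N+:2]([O-:8])CC`. Its N2 bears an ethyl group and a formal positive charge, is double-bonded to the methylene carbon C3, and is singly bonded to O8, which bears the formal negative charge. Its partner is the imine `[CH2:6]=[N:4]C(F)(F)F`, in which the methylene carbon C6 is double-bonded to N4, and N4 bears a trifluoromethyl group. On the right stands `CC[N:2]1[CH2:3][CH2:6][N:4](C(F)(F)F)[O:8]1`, a neutral five-membered ring. In that ring the methylene carbons C3 and C6 are neighbours, and O8 stands between N2, with its ethyl group, and N4, with its trifluoromethyl group. As for breaking, the drawing cuts no bond outright between the two sides. What gives way is double-bond character: C3-N2 drops to a single bond, and C6-N4 drops to a single bond. Reaction energies are differences between the separate, relaxed molecules of the two sides; both levels are run on one set of geometries, from B3LYP-D3(BJ)/def2-SVP; electronic energies in the gas phase are used throughout. This step's reaction energy reads -0.8 kcal/mol at B3LYP-D3(BJ)/def2-SVP and -2.3 kcal/mol at ωB97M-V/def2-TZVP: the reaction energy shifts by -1.5 kcal/mol. In this class, with 73 steps counted, the shift has its median at -2.9 kcal/mol; -5.4 kcal/mol to -1.5 kcal/mol holds eight of ten; not among those counted, this step lies at the upper end of that span. As to a further step of the class, the estimate of the reaction energy at ωB97M-V/def2-TZVP is the value at B3LYP-D3(BJ)/def2-SVP less 2.9 kcal/mol, usually to within 2.5 kcal/mol, that span's farthest reach from its median; the margin tells how well the one level can stand in for the other in this class, not how accurate either is. For this step the rule yields -0.8 kcal/mol less 2.9 kcal/mol, that is -3.7 kcal/mol; at ωB97M-V/def2-TZVP the calculation gives -2.3 kcal/mol; the difference, 1.4 kcal/mol, is inside the margin.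

How often such an estimate holds was counted on some computed cases of the class; for further cases it may hold less often.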